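`CC[N-:4]/[N+:7](C)=[N:8]/C.FC(F)[C:1]#[CH:5]`

How can one saddle point have several barriers, and which of them is the barrier of this step?

Begin with the ring of atoms in which the bonds change: N4, N7 and N8 from one molecule, C5 and C1 from the other, five atoms in all, as the reaction shows: `CC[N-:4]/[N+:7](C)=[N:8]/C.FC(F)[C:1]#[CH:5]>>CC[N:4]1[N:7](C)[N:8](C)[CH:5]=[C:1]1C(F)F`. As drawn, from left to right, this step is a 1,3-dipolar cycloaddition of an azimine to an alkyne.

Read the partners in turn. In `CC[N-:4]/[N+:7](C)=[N:8]/C` a chain of three nitrogens runs from N4, which carries the ethyl group and a formal negative charge, through N7, which carries a methyl group and a formal positive charge, to N8, which carries a methyl group and is drawn double to N7. In `[CH:5]#[C:1]C(F)F` the triple bond C5-C1 has a hydrogen on C5 and the difluoromethyl group on C1. Two bonds form: N8-C5 and N4-C1. N8-N7 drops to a single bond. C5-C1 stands as a double bond in the ring of `CCN1C(C(F)F)=CN(C)N1C`.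

The structures tell us what changes, but they carry no energy. Three questions remain open. How high is the saddle point above the two separated molecules? How far does that height move when the same structures are priced by another method? And what becomes of it when a medium surrounds the molecules?

A barrier needs a stated convention before it means anything. Here, the level is ωB97M-V/def2-TZVP//B3LYP-D3(BJ)/def2-SVP in the gas phase and the energies are given in electronic energy, unless something else is named; a barrier is counted from the separated molecules. The step then has a barrier in electronic energy above the separated molecules at ωB97M-V/def2-TZVP//B3LYP-D3(BJ)/def2-SVP in the gas phase that comes to 13.7 kcal/mol.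

That figure belongs to one method. Now hold the structures and swap the method alone. Keeping the structures of the saddle point and of the minima on both sides as B3LYP-D3(BJ)/def2-SVP gave them, the barrier in electronic energy above the separated molecules in the gas phase is 9.3 kcal/mol at B3LYP-D3(BJ)/def2-SVP, 14.0 kcal/mol at M06-2X/def2-TZVP, 8.0 kcal/mol at PBE0-D3(BJ)/def2-SVP, 11.9 kcal/mol at ωB97X-D/def2-SVP and 13.7 kcal/mol at ωB97M-V/def2-TZVP.

Next, set the other methods against the one that produced the geometries. Going from B3LYP-D3(BJ)/def2-SVP to M06-2X/def2-TZVP//B3LYP-D3(BJ)/def2-SVP, in electronic energy in the gas phase, raises the barrier, counted from the separated molecules, by 4.7 kcal/mol, and going from B3LYP-D3(BJ)/def2-SVP to ωB97X-D/def2-SVP//B3LYP-D3(BJ)/def2-SVP, in electronic energy in the gas phase, raises the barrier, counted from the separated molecules, by 2.6 kcal/mol. The third comparison runs the other way: going from B3LYP-D3(BJ)/def2-SVP to PBE0-D3(BJ)/def2-SVP//B3LYP-D3(BJ)/def2-SVP, in electronic energy in the gas phase, lowers the barrier, counted from the separated molecules, by 1.3 kcal/mol.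

Last comes the medium around the molecules, with two continuum models for each of two solvents. Going from the gas phase to a conductor-like polarizable continuum model of acetonitrile at B3LYP-D3(BJ)/def2-SVP, in electronic energy, raises the barrier, counted from the separated molecules, by 2.8 kcal/mol, and going from the gas phase to the SMD (solvation model based on density) continuum model of acetonitrile at B3LYP-D3(BJ)/def2-SVP, in electronic energy, raises the barrier, counted from the separated molecules, by 2.0 kcal/mol. The second solvent brings its own pair. Going from the gas phase to a conductor-like polarizable continuum model of toluene at B3LYP-D3(BJ)/def2-SVP, in electronic energy, raises the barrier, counted from the separated molecules, by 1.6 kcal/mol, and going from the gas phase to the SMD (solvation model based on density) continuum model of toluene at B3LYP-D3(BJ)/def2-SVP, in electronic energy, moves the barrier, counted from the separated molecules, by 0.5 kcal/mol, which counts as about the same.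

All of this concerns the climb. Where does the step lead? The path ends at `CCN1C(C(F)F)=CN(C)N1C`. The calculation reports a reaction energy of -51.3 kcal/mol in electronic energy between the minima at the two ends of the path at B3LYP-D3(BJ)/def2-SVP in the gas phase. Beside it stands a reaction energy of -53.2 kcal/mol in electronic energy between the minima at the two ends of the path at ωB97M-V/def2-TZVP//B3LYP-D3(BJ)/def2-SVP in the gas phase.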